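`CCC[C:4]#[N+:2][S-:3].CS[CH:7]=[CH2:9]`

On the nitrile carbon C4 of one reactant sits a propyl group, and the terminal sulfur S3 carries no substituent; on the other reactant, C7 bears a methylthio group and one hydrogen, while C9 is a terminal methylene. The reaction as drawn is `CCC[C:4]#[N+:2][S-:3].CS[CH:7]=[CH2:9]>>CCC[C:4]1=[N:2][S:3][C@H:7](SC)[CH2:9]1`. As drawn, from left to right, this step is a 1,3-dipolar cycloaddition of a nitrile sulfide to an alkene. The nitrile sulfide `CCC[C:4]#[N+:2][S-:3]` is drawn as an open chain of C4, N2 and S3, with a triple bond C4-N2, a formal positive charge on N2 and a formal negative charge on S3. The alkene `[CH2:9]=[CH:7]SC` has its double bond between C7 and C9. The single product `CCC[C:4]1=[N:2][S:3][C@H:7](SC)[CH2:9]1` is a neutral molecule containing a five-membered ring of one sulfur, one nitrogen and three carbon atoms. Two bonds form: C4-C9 joins the propyl-bearing carbon to the methylene end of the alkene, and S3-C7 joins the sulfur to the carbon bearing the methylthio group. The drawing shows no bond broken outright. C4-N2 is a double bond on the product side, and the carbon-carbon double bond C9-C7 drops to a single bond. Both formal charges are gone from the product. C7 now carries two sulfur atoms, and it is a stereocentre, drawn with one defined configuration. In this class two molecules become one; energies, geometries and harmonic frequencies alike come from B3LYP-D3(BJ)/def2-SVP, gas phase; both reaction energies are differences between the separate, relaxed molecules of the two sides, product side less reactant side; free energies are for ideal gases at 298.15 K, each species at 1 atm. The electronic reaction energy of this step, -45.5 kcal/mol, becomes -27.2 kcal/mol in free energy: the correction amounts to +18.3 kcal/mol. +15.7 kcal/mol is the entropy term by itself: two freely moving molecules have become one, which trades translation and rotation for vibration; the remaining +2.6 kcal/mol of the correction comes from zero-point energy and thermal enthalpy. Leaving the class aside and counting all 22,021 computed steps in which two molecules become one, none larger than 28 non-hydrogen atoms, the correction has a median of +18.1 kcal/mol, and four in five lie between +16.1 kcal/mol and +19.7 kcal/mol; without a class to go by, the estimate is the electronic reaction energy plus 18.1 kcal/mol, give or take 2.0 kcal/mol. The margin is too narrow for some kinds of joining, though, whose correction is only about 15 kcal/mol. +17.5 kcal/mol is the median correction of 792 counted steps of this one class; four in five of them lie from +16.2 kcal/mol to +18.8 kcal/mol; the step told here stands inside that range. The finer rule puts the reaction energy in free energy of a further step of the class at its electronic reaction energy plus 17.5 kcal/mol, margin 1.3 kcal/mol, as far as that range reaches from the median; neither margin says how accurate a reaction energy is at this level: each measures the spread of the correction. For this step the coarser estimate is -27.4 kcal/mol, the computed value -27.2 kcal/mol: 0.2 kcal/mol away, inside the coarser rule's margin of 2.0 kcal/mol. Worked with the class's median, -45.5 kcal/mol plus 17.5 kcal/mol comes to -28.0 kcal/mol, 0.8 kcal/mol from the computed -27.2 kcal/mol, inside the class's margin of 1.3 kcal/mol; on this step the rule by the count of molecules is the closer of the two.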